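Two bonds have to be made in `CC(=O)[C:2]#[N+:3][O-:4].CC(C)(C)[C:5]#[C:8]C>>CC(=O)[c:2]1[n:3][o:4][c:8](C)[c:5]1C(C)(C)C`: C2-C5 and O4-C8. Alongside these new bonds, C2-N3 and C5-C8 are drawn as triple bonds on the left and as ring bonds on the right, while N3-O4 is drawn as a single bond on both sides. As drawn, from left to right, this step is a 1,3-dipolar cycloaddition of a nitrile oxide to an alkyne. On the left, C2 carries the acetyl group and is triply bonded to N3, which bears the formal positive charge, and O4, bonded to N3, bears the formal negative charge. In the alkyne, C5 carries the tert-butyl group and C8 the methyl group. The new bonds thus join the carbon on the acetyl side of the nitrile oxide to the alkyne carbon with the tert-butyl group, and the oxygen to the alkyne carbon with the methyl group. Each of the four atoms C2, C5, O4 and C8 acquires one new neighbour, and N3 keeps C2 and O4 as its two neighbours on both sides of the arrow. On the right, the formal charges are gone and C2, N3, O4, C8 and C5 stand in a five-membered ring; the acetyl group on C2, the tert-butyl group on C5 and the methyl group on C8 all stay where they were drawn.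

Throughout, barriers are counted from the complex of the two partners; unless something else is named they are given in electronic energy, in the gas phase, at B3LYP-D3(BJ)/def2-SVP. Likewise, bond orders are Wiberg bond orders in the IAO basis. The atom pairs to watch are C2 with C5 and O4 with C8: 3% into the stretch of the path in which the bonds change, the electronic energy at B3LYP-D3(BJ)/def2-SVP in the gas phase stands at 15.7 kcal/mol above the complex of the two partners; C2-C5 is 2.61 Å long (bond order 0.08), O4-C8 is 2.54 Å long (0.06). Where does the transition state lie? The transition state lies at 23% of the stretch of the path in which the bonds change. How high does it stand? The calculation gives an 18.8 kcal/mol barrier in electronic energy above the complex of the two partners at B3LYP-D3(BJ)/def2-SVP in the gas phase. Beside it stands a 21.8 kcal/mol barrier in electronic energy above the complex of the two partners at ωB97M-V/def2-TZVP//B3LYP-D3(BJ)/def2-SVP in the gas phase. How far have the bond changes come at this saddle point? Judged by how far the bond changes have come at the transition state, 18% on average (under 40% early, over 60% late), the transition state is early; the per cent of the stretch says where it lies on the way, which is another measure. The path has a single stage. How long are C2-C5 and O4-C8 on the product side of the transition state? 52% into the stretch of the path in which the bonds change, the electronic energy at B3LYP-D3(BJ)/def2-SVP in the gas phase stands at 6.9 kcal/mol above the complex of the two partners; C2-C5 is 2.02 Å long (bond order 0.65), O4-C8 is 2.02 Å long (0.48). At 52% of that stretch the path is not yet at its end: the energy there lies 78.6 kcal/mol above the minimum at the product end of the path. The calculation finds a -71.7 kcal/mol reaction energy in electronic energy between the minima at the two ends of the path at B3LYP-D3(BJ)/def2-SVP in the gas phase.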